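Notes to self on the formyl shift in `C=C(C)[C@H](N)C=O`, labelled `C[C:4]([C@H:6](N)[CH:5]=O)=[CH2:3]`.

What sits where, read off the drawing. C6 is the stereocentre: it carries the amino group, one hydrogen, the aldehyde carbon C5 and the alkene carbon C4. C4 carries a methyl group and is doubly bonded to the terminal methylene C3. C5 is the formyl carbon, with its oxygen and one hydrogen. In the product `C/[C:4](=[CH:6]/N)[CH2:3][CH:5]=O` the formyl group hangs on C3, which is a saturated methylene there, and the double bond lies between C4 and C6, so the amino group stands on an alkene carbon.

Bookkeeping between the two drawings. C5-C6 breaks. C3-C5 forms. C3-C4 drops to a single bond. C4-C6 rises to a double bond. Nothing else is touched: the methyl group, the amino group and the carbonyl oxygen keep their partners. The four reacting atoms C3, C4, C6 and C5 make a ring of four at the transition state, with C5 held between the two outer carbons of the three-carbon unit.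

What would one expect from the structures alone? The forecaster reasoned that a carbon shift through such a small ring should be costly in itself. It reasoned that two features should bring the cost down. The forecaster thought that the carbonyl group on the migrating carbon could take up electron density from the three-carbon unit. The forecaster argued that the amino nitrogen should stabilise whatever cationic or radical character C6 develops as its bond to C5 stretches. The forecaster concluded that the old bond would be mostly gone while the new one would have little bonding, and it expected the breaking distance to be the longer of the two.

Now the saddle point itself. The calculation gives C5-C6 at 2.13 Å and C3-C5 at 2.16 Å at the transition state. On the breaking bond: the forecast of 2.27 Å for C5-C6 was 0.14 Å too long, which counts as a hit. On the forming bond: the forecast of 2.20 Å for C3-C5 was 0.04 Å too long, which counts as a hit.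

How far has each bond come? A word on definitions: the bond orders are of Wiberg's kind, in the IAO basis and the charges are IAO charges, at B3LYP-D3(BJ)/def2-SVP on the data set's geometries. The calculation gives a bond order of 0.34 for C5-C6 at the transition state and a bond order of 0.39 for C3-C5. For the three-carbon backbone it gives a bond order of 1.25 for C3-C4 and a bond order of 1.20 for C4-C6. Turned into shares of the change: C5-C6 has made 66% of its change in bond order, and C3-C5 has made 38% of its change in bond order. On the two changing bonds: the blind forecast that C5-C6 would be further along than C3-C5 at the transition state holds: C5-C6 is further along than C3-C5 at the transition state. For the position of the saddle point between the two sides: on average the two forming and breaking bonds stand at 52% of their change in bond order at the transition state, and the transition state is central.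

Where does the charge sit in that ring? The calculation puts 0.20 e on C5 at the transition state, -0.42 e on C3 and -0.05 e on C6.

Only now the energies. Convention for these notes: energies are given in electronic energy at B3LYP-D3/TZVP in the gas phase, unless something else is named, and a barrier is counted from the reactant as the data set optimised it on its own. The RGD1 data set gives the energies, at B3LYP-D3/TZVP; ours, on the set's geometries, are the bond orders and charges, at B3LYP-D3(BJ)/def2-SVP; the set assigned the saddle point to this reaction with a trained classifier, and it reports no path followed from it at a DFT level. The data set lists this step in the opposite direction: the side told here as the reactant is the one that it lists as the product, and the barrier told here is counted from the data set's own energies of the saddle point and of that side.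

How high is the climb? The calculation gives a barrier of 52.1 kcal/mol in electronic energy at B3LYP-D3/TZVP in the gas phase (above the reactant as the data set optimised it on its own). On the barrier height: the blind forecast of 38.0 kcal/mol for the barrier in electronic energy at B3LYP-D3/TZVP in the gas phase (above the reactant as the data set optimised it on its own) was 14.1 kcal/mol too low.

How do the two sides compare? The calculation gives a reaction energy of -8.0 kcal/mol in electronic energy at B3LYP-D3/TZVP in the gas phase (between the molecules of the two sides, each as the data set optimised it on its own). For the way back, from the formyl group on C3 to the formyl group on C6, it gives a reverse barrier of 60.1 kcal/mol in electronic energy at B3LYP-D3/TZVP in the gas phase (above the product as the data set optimised it on its own).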